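`C[C:6](=[O:9])[N-:7][N+:1]#[C:8]c1ccncc1`

An acetyl group on N7 and a pyridine ring on C8 flank the reacting atoms in `C[C:6](=[O:9])[N-:7][N+:1]#[C:8]c1ccncc1>>C[c:6]1[o:9][c:8](-c2ccncc2)[n:1][n:7]1`. As drawn, from left to right, this step is a ring closure of an N-acyl nitrile imine to a 1,3,4-oxadiazole. The reactant is an open chain of five atoms: O9, C6, N7, N1 and C8. O9 is the carbonyl oxygen of the acetyl group, double-bonded to C6, and C6 also carries the methyl group. N7 is joined to C6 and bears a formal negative charge. N1, next along the chain, bears a formal positive charge and is triple-bonded to C8. C8 is joined to the pyridine ring through the ring carbon opposite the pyridine nitrogen. The chain ends are O9 and C8, and the new bond C8-O9 joins them. The product is a five-membered ring of one oxygen, two nitrogens and two carbons, drawn with no formal charges, with the methyl group on C6 and the pyridine ring on C8. C6-O9 drops to a single bond. N7-C6 rises to a double bond. C8-N1, triple in the reactant, is a double bond in the product. The zero of every barrier is the reactant at its lowest located minimum; the geometries are those optimised in the gas phase, and a solvent model enters by single-point energies on them; all barriers rest on electronic energies from B3LYP-D3(BJ)/def2-SVP. The barrier of this step is 6.0 kcal/mol in the gas phase, 7.3 kcal/mol in a conductor-like polarizable continuum model of acetonitrile: a change of +1.3 kcal/mol. In the class as counted, 134 steps, eight of ten shifts lie from +0.6 kcal/mol to +1.9 kcal/mol, around a median of +1.5 kcal/mol; this step belongs to those counted and lies within that span. Turning to a further step of this class, the class's rule gives that step's barrier in the conductor-like model of acetonitrile as the one in the gas phase plus 1.5 kcal/mol; the margin that goes with the estimate is 0.9 kcal/mol (so far does the span reach from its median); what the margin covers is the shift's spread among the counted steps, not a model's error; at 0.9 kcal/mol the margin is over half of the median's 1.5 kcal/mol: the rule says which way the barrier shifts rather than how far. Taking this step as the case, 6.0 kcal/mol plus 1.5 kcal/mol is 7.5 kcal/mol; computed in the conductor-like model of acetonitrile, the barrier is 7.3 kcal/mol, and that leaves 0.2 kcal/mol, inside the margin; the barrier in the gas phase, left as it is, lies 1.3 kcal/mol from the value computed in the conductor-like model of acetonitrile.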